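Which groups sit on the reacting atoms? The step as drawn is `C[C@@H:1]([CH2:2]C#N)[N+:4](C)(C)[O-:8]>>C/[CH:1]=[CH:2]\C#N.C[N:4](C)[OH:8]`. The step drawn here, read from left to right, is a Cope elimination.

What is the molecule on the left? It is an amine oxide with a formal positive charge on N4 and a formal negative charge on O8, and N4 also carries two methyl groups. C1, bonded to N4, is a stereocentre and bears a methyl group. Its neighbour C2 bears the cyano group and H2.

What stands on the right? Two neutral molecules stand there. One is an alkene with its double bond between C1 and C2, drawn with the methyl and cyano groups cis. The other is a hydroxylamine, with the former H2 now on O8.

Which bonds differ between the two sides? H2-O8 is the new bond. H2-C2 breaks, and C1-N4 breaks as well. C2-C1 rises to a double bond.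

Throughout this class one molecule becomes two; geometries, harmonic frequencies and energies are all computed at B3LYP-D3(BJ)/def2-SVP in the gas phase; each reaction energy is the difference between the separate, relaxed molecules of the two sides: what the product side has, less what the reactant side has. A correction of -3.6 kcal/mol leads from this step's reaction energy of 3.7 kcal/mol in electronic energy to 0.1 kcal/mol with zero-point energy. Every vibration keeps some energy even at absolute zero, its zero-point energy; where one molecule splits, some of its vibrations turn into translation and rotation of the two parts, which takes from the product side's zero-point energy. Over 8,144 computed steps of every class in which one molecule becomes two (up to 24 non-hydrogen atoms), the middle one of the corrections is -3.8 kcal/mol; four in five stay between -5.0 kcal/mol and -2.4 kcal/mol; so a step of no known class is estimated by its electronic reaction energy less 3.8 kcal/mol, with 1.4 kcal/mol as the margin. Among 66 counted steps of this class the median correction is -4.0 kcal/mol; -4.3 kcal/mol to -3.6 kcal/mol holds four in five; the step told here stands at the upper end of that range. To estimate the reaction energy with zero-point energy of a further step of this class, take 4.0 kcal/mol off its electronic reaction energy and allow 0.4 kcal/mol, that range's farthest reach from its median; what the margin covers is the correction's spread, not the error of a reaction energy. Worked on this step, the rule by the count of molecules gives -0.1 kcal/mol; computed: 0.1 kcal/mol; 0.2 kcal/mol apart, inside the count's margin of 1.4 kcal/mol. With the class known, 3.7 kcal/mol less 4.0 kcal/mol comes to -0.3 kcal/mol, which leaves 0.4 kcal/mol to the computed 0.1 kcal/mol, inside the class's margin of 0.4 kcal/mol; of the two the rule by the count of molecules lands nearer.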